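A: The forecaster could see the drawn structures, the bonds that change, the level and the medium. It could see none of the calculated numbers.

B: What was drawn?

A: This step: `C(C[N:4]([C@@H]1C[C@H](N(C1=O)Cc1ccc(OC(F)(F)F)cc1)c1c(OC)cccc1OC)C)C[CH2:1][Br:3]>>c1(cccc(OC)c1[C@@H]1C[C@@H]([N+:4]2(C)CCC[CH2:1]2)C(=O)N1Cc1ccc(cc1)OC(F)(F)F)OC.[Br-:3]`.

B: Read it for me.

A: The change drawn is a ring closure in which an amine expels bromide from its own chain. N4 carries a methyl group, a carbon of the lactam ring and a chain of four carbons. C1 is the last carbon of that chain and carries Br3. In the product N4-C1 forms and C1-Br3 breaks. N4 bears a positive charge there, with bromide as a separate anion. The product holds a five-membered ring.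

B: What made the forecaster think about the height of the barrier?

A: The forecaster reasoned that a neutral molecule would become a separated cation and anion. It expected strong charge separation at the saddle point, and it reasoned that nothing would offset that cost. The forecaster thought the primary carbon C1 and a good leaving group should lower the barrier. It judged that the tether should allow a nearly collinear approach. The forecaster argued that the nearby lactam carbonyl would reduce the nucleophilicity of N4. It guessed a value for the barrier from these opposing factors.

B: And the two changing bonds?

A: The forecaster reasoned that charge separation would have to progress far before the energy turned over. It expected C1-Br3 to be stretched at the transition state and N4-C1 to be longer than in the product.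

B: Now the calculation. How large is the barrier?

A: The neural network potential OrbMol v2 produced both geometries and energies. Energies are gas-phase electronic energy, counted from the path's first minimum, save where noted. The calculation gives a barrier of 23.6 kcal/mol. The blind forecast of 22.0 kcal/mol for the barrier ended up 1.6 kcal/mol too low. The barrier rests on one initial conformer.

B: What separates the two minima?

A: The step has a -2.3 kcal/mol reaction energy between the path's two minima, the products staying together as an ion pair.

B: How far have the two bonds changed at the transition state?

A: GFN2-xTB gave the bond orders, of Wiberg's kind. The optimised saddle point carries an N4-C1 bond order of 0.34 at the saddle point beside a C1-Br3 bond order of 0.53.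

B: Give me the breaking bond in distances.

A: The reactant shows C1-Br3 measuring 1.96 Å in the path's first minimum. The saddle point shows C1-Br3 measuring 2.51 Å in the transition structure. The guess of 2.55 Å for C1-Br3 proved 0.04 Å too long.

B: And the forming bond?

A: The product has N4-C1 at 1.51 Å in the path's last minimum. The computed saddle point has N4-C1 at 2.02 Å at the transition state. The forecast of 2.05 Å for N4-C1 turned out 0.03 Å too long. The potential was built to copy ωB97M-V/def2-TZVPD.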